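In `Cl/[CH:6]=[CH:3]/[CH:5]=[CH2:1]` a chlorine atom sits on C6, one end of the four-carbon chain, and the other end, C1, is a methylene end with no substituent. Between them stand C3 and C5, each carrying one hydrogen. In `CC(=O)OC[CH:8]=[O:9]` the aldehyde carbon C8 bears the acetoxymethyl group, and O9 is doubly bonded to C8. The step as drawn is `Cl/[CH:6]=[CH:3]/[CH:5]=[CH2:1].CC(=O)OC[CH:8]=[O:9]>>CC(=O)OC[C@H:8]1[C@H:6](Cl)[CH:3]=[CH:5][CH2:1][O:9]1`.

As drawn, from left to right, this step is a hetero-Diels-Alder reaction of a diene with a heterodienophile.

Two bonds form, C6-C8 and C1-O9, so the product `CC(=O)OC[C@@H:8]1[O:9][CH2:1][CH:5]=[CH:3][C@H:6]1Cl` is a six-membered ring containing one oxygen, with the chlorine atom on C6 and the acetoxymethyl group on C8. In the drawing, C8-O9, C6-C3 and C5-C1 each drop to a single bond, and C3-C5 rises to a double bond. At the saddle point the reacting atoms form a ring of six atoms, and the arrangement is exo, with the acetoxymethyl group as the reference.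

The saddle point and the minima on both sides were optimised at B3LYP-D3(BJ)/def2-SVP, and every other level here is a single point on those geometries. How high is the barrier at the geometry's own level, what do the other levels give on the same structures, and by how much do they differ from it?

Here the level is B3LYP-D3(BJ)/def2-SVP in the gas phase, energies are told in electronic energy and a barrier is measured from the separated molecules, save where something else is named. The starting figure is an 18.7 kcal/mol barrier at B3LYP-D3(BJ)/def2-SVP in the gas phase, in electronic energy, above the separated molecules. A first single point on the same structures yields a 23.5 kcal/mol barrier at ωB97X-D/def2-SVP//B3LYP-D3(BJ)/def2-SVP in the gas phase, in electronic energy, above the separated molecules. A second single point, with the basis set as the one difference from the first, comes to a 28.0 kcal/mol barrier at ωB97X-D/def2-TZVP//B3LYP-D3(BJ)/def2-SVP in the gas phase, in electronic energy, above the separated molecules.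

Turning to the two ends of the path, the calculation yields a -28.9 kcal/mol reaction energy at B3LYP-D3(BJ)/def2-SVP in the gas phase, in electronic energy, between the separate, relaxed molecules of the two sides. The first single point on those minima stands at a -33.2 kcal/mol reaction energy at ωB97X-D/def2-SVP//B3LYP-D3(BJ)/def2-SVP in the gas phase, in electronic energy, between the separate, relaxed molecules of the two sides. The second stands at a -26.0 kcal/mol reaction energy at ωB97X-D/def2-TZVP//B3LYP-D3(BJ)/def2-SVP in the gas phase, in electronic energy, between the separate, relaxed molecules of the two sides.

What remains is the shift of each barrier against the level of the geometry. For the first of the two single points, in electronic energy in the gas phase, the change from B3LYP-D3(BJ)/def2-SVP to ωB97X-D/def2-SVP//B3LYP-D3(BJ)/def2-SVP raises the barrier, counted from the separated molecules, by 4.8 kcal/mol. For the second, in electronic energy in the gas phase, the change from B3LYP-D3(BJ)/def2-SVP to ωB97X-D/def2-TZVP//B3LYP-D3(BJ)/def2-SVP raises the barrier, counted from the separated molecules, by 9.3 kcal/mol.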